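Question: what is the barrier of the step `CC[CH:9]=[C:2]=O.CC(C(C)C)=[C:3]=[O:1]>>CC[C@@H:9]1[C:2](=O)[O:1]/[C:3]1=C(/C)C(C)C`, and how does that number vary with the way it is quoted?

C9 bears a hydrogen and an ethyl group and is doubly bonded to C2, which also bears a doubly bonded oxygen. C3 is doubly bonded to O1 and to a carbon that bears a methyl and an isopropyl group. C9-C3 and C2-O1 are new bonds, while C9-C2 drops to a single bond and C3-O1 drops to a single bond. The drawn product has a four-membered ring, with a carbonyl group and an exocyclic double bond to the carbon bearing the methyl and isopropyl groups.

As drawn, from left to right, this step is a [2+2] cycloaddition of two ketenes to a 4-alkylidene beta-lactone (the diketene type).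

The forecaster reasoned that the ethyl group should make C9 slightly more nucleophilic at little cost. The methyl and isopropyl groups were expected to make C3 a bit less electrophilic and to obstruct the approach. The forecaster concluded that the barrier should lie somewhat above that of the parent ketene dimerization. The forecaster thought that trading a carbon-carbon pi bond and a carbon-oxygen pi bond for two sigma bonds should be clearly favorable. It expected the four-membered ring to take back part of that gain. The forecaster argued that the well-substituted exocyclic alkene should stabilise the product. It judged that the step should run downhill in electronic energy.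

Unless something else is named, an energy here is an electronic energy at ωB97M-V/def2-TZVP on geometries from B3LYP-D3(BJ)/def2-SVP in the gas phase, and a barrier is counted from the separated molecules. For this saddle point the calculation gives a barrier of 20.2 kcal/mol in electronic energy above the separated molecules at ωB97M-V/def2-TZVP//B3LYP-D3(BJ)/def2-SVP in the gas phase. The blind forecast of 28.0 kcal/mol for the barrier in electronic energy above the separated molecules at ωB97M-V/def2-TZVP//B3LYP-D3(BJ)/def2-SVP in the gas phase lies 7.8 kcal/mol over the calculated value.

The corrections now come in turn. First stands a barrier of 21.5 kcal/mol in electronic energy with zero-point energy above the separated molecules at ωB97M-V/def2-TZVP//B3LYP-D3(BJ)/def2-SVP in the gas phase. Next comes a barrier of 20.7 kcal/mol in enthalpy above the separated molecules at ωB97M-V/def2-TZVP//B3LYP-D3(BJ)/def2-SVP in the gas phase. After that the calculation has a barrier of 34.5 kcal/mol in free energy (harmonic, 1 atm) above the separated molecules at ωB97M-V/def2-TZVP//B3LYP-D3(BJ)/def2-SVP in the gas phase. The same saddle point also has a barrier of 35.1 kcal/mol in free energy (low modes after Grimme, 1 atm) above the separated molecules at ωB97M-V/def2-TZVP//B3LYP-D3(BJ)/def2-SVP in the gas phase.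

For dissolved molecules the standard state of a free energy is a fixed reference concentration of each species in place of a fixed reference pressure. On that footing stand a barrier of 32.6 kcal/mol in free energy (harmonic, 1 M) above the separated molecules at ωB97M-V/def2-TZVP//B3LYP-D3(BJ)/def2-SVP in the gas phase and a barrier of 33.2 kcal/mol in free energy (low modes after Grimme, 1 M) above the separated molecules at ωB97M-V/def2-TZVP//B3LYP-D3(BJ)/def2-SVP in the gas phase.

Same geometries, other levels. Keeping the structures of the saddle point and of the minima on both sides as B3LYP-D3(BJ)/def2-SVP gave them, the barrier in electronic energy above the separated molecules in the gas phase is 17.2 kcal/mol at B3LYP-D3(BJ)/def2-SVP, 20.3 kcal/mol at B3LYP-D3(BJ)/def2-TZVP, 20.9 kcal/mol at M06-2X/6-311+G(d,p), 21.3 kcal/mol at ωB97X-D/def2-TZVP and 20.2 kcal/mol at ωB97M-V/def2-TZVP. Next, set against B3LYP-D3(BJ)/def2-SVP, B3LYP-D3(BJ)/def2-TZVP//B3LYP-D3(BJ)/def2-SVP raises the barrier, counted from the separated molecules, by 3.1 kcal/mol, both in electronic energy in the gas phase. In the same comparison, set against B3LYP-D3(BJ)/def2-SVP, M06-2X/6-311+G(d,p)//B3LYP-D3(BJ)/def2-SVP raises the barrier, counted from the separated molecules, by 3.7 kcal/mol, both in electronic energy in the gas phase. Finally, set against B3LYP-D3(BJ)/def2-SVP, ωB97X-D/def2-TZVP//B3LYP-D3(BJ)/def2-SVP raises the barrier, counted from the separated molecules, by 4.1 kcal/mol, both in electronic energy in the gas phase.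

The path ends at `CC[C@@H]1C(=O)O/C1=C(/C)C(C)C`, with a reaction energy in electronic energy between the minima at the two ends of the path at B3LYP-D3(BJ)/def2-SVP in the gas phase that comes to -29.5 kcal/mol. Its counterpart is a reaction energy in electronic energy between the minima at the two ends of the path at ωB97M-V/def2-TZVP//B3LYP-D3(BJ)/def2-SVP in the gas phase that comes to -31.5 kcal/mol. The last figure is a reaction energy in electronic energy between the separate, relaxed molecules of the two sides at ωB97M-V/def2-TZVP//B3LYP-D3(BJ)/def2-SVP in the gas phase that comes to -34.6 kcal/mol. The blind forecast of -24.0 kcal/mol for the reaction energy in electronic energy between the separate, relaxed molecules of the two sides at ωB97M-V/def2-TZVP//B3LYP-D3(BJ)/def2-SVP in the gas phase lies 10.6 kcal/mol over the calculated value.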